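In `Fc1cccc(/[CH:7]=[CH:2]\[CH2:9][O:8][C:3]#[N:6])c1>>Fc1cccc([C@@H:7]([N:6]=[C:3]=[O:8])[CH:2]=[CH2:9])c1`, N6-C7 forms between the cyanate nitrogen and the aryl-bearing alkene carbon, and O8-C9 breaks between the cyanate oxygen and the methylene carbon. The reactant is a cyanate: the methylene carbon C9 carries O8, O8 is bonded to C3, and C3 is triple-bonded to the terminal nitrogen N6. C9 is also joined to C2, and C2 is doubly bonded to C7, with C9 and the aryl ring cis across that double bond. C7 carries one hydrogen and a phenyl ring with a fluorine at a meta position, C2 carries one hydrogen, and C9 carries two. In the same step, C2-C7 drops to a single bond and C9-C2 rises to a double bond, while C3-O8 rises to a double bond and N6-C3 drops from a triple to a double bond. The six atoms N6, C3, O8, C9, C2 and C7 make up the ring of the transition state. The product is an isocyanate: its nitrogen now stands on a stereocentre that also bears a hydrogen, the aryl ring and a new vinyl group, and O8 is the terminal oxygen on C3. This reaction's class has a card (a summary in numbers, counted over reactions of one class), which rests on 47 reactions of our own computing; each is, as drawn, a [3,3]-sigmatropic rearrangement of an allylic cyanate or thiocyanate to an isocyanate or isothiocyanate; these reactions all start from an allyl cyanate. Among the card's reactions the (Z) group on the end carbon of the allyl part of the cyanate changes; that is all in which they differ as drawn. The level is ωB97M-V/def2-TZVP//B3LYP-D3(BJ)/def2-SVP in the gas phase, the energies are electronic, and a barrier counts from the minimum at the reactant end of the path. The card's median barrier is 18.9 kcal/mol, and eight of ten of its barriers lie between 13.8 kcal/mol and 21.0 kcal/mol. For a member left out, the estimate by the others' median lies 1.7 kcal/mol from its calculated barrier on the mean; it comes within two kcal/mol for 70% of the members. Without this reaction in the count the card's median, its estimate, is 19.0 kcal/mol. Computed, this reaction's barrier comes to 18.8 kcal/mol. That lies inside the span of the card's middle eight tenths. At 0.2 kcal/mol too high, the estimate's miss is smaller than the card's mean error of 1.7 kcal/mol. At the saddle point, for N6-C7 eight of ten of the card's reactions have 2.42 Å to 2.66 Å, the card estimates 2.52 Å, and the calculation gives 2.54 Å; for O8-C9 eight of ten of the card's reactions have 2.02 Å to 2.08 Å, the card estimates 2.04 Å, and the calculation gives 2.05 Å.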